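Question: for the step `[H]/N=[CH:6]\C.[OH:4][CH:7]=[O:1]>>[H]/N=[C:6](\C)[O:1][CH:7]=[O:4].[H][H]`, how high is the barrier at each of the levels applied to the same optimised structures, and what does the change of level do to it?

At the saddle point the reacting atoms form a ring of six atoms: C6, H6, H4, O4, C7 and O1. The ring can be read from the two molecules. The imine `[H]/N=[CH:6]\C` carries H6 on C6. The acid `[OH:4][CH:7]=[O:1]` carries H4 on O4, and C7 joins O4 to O1. Going round the ring, C6-H6 breaks and H4-O4 breaks, while H4-H6 forms and C6-O1 forms. Within the acid, C7-O1 drops to a single bond and C7-O4 rises to a double bond. The two hydrogen atoms leave as `[H][H]`, and C6 ends up bound through O1 to the formyl group in `[H]/N=C(\C)OC=O`.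

The saddle point and the minima on both sides were optimised at B3LYP-D3(BJ)/def2-SVP in the gas phase. Every other level is a single point on those structures. Three things are open. How high is the barrier at the geometry's own level? What do the other two levels give for it? What is the share of the dispersion term?

One convention comes before the energies: unless something else is named, an energy here is an electronic energy at B3LYP-D3(BJ)/def2-SVP in the gas phase, and a barrier is counted from the separated molecules.

For the climb to the six-membered arrangement, with the saddle point and the minima on both sides kept as optimised at B3LYP-D3(BJ)/def2-SVP, the barrier in electronic energy above the separated molecules in the gas phase comes to 64.8 kcal/mol at B3LYP-D3(BJ)/def2-SVP, 69.1 kcal/mol at B3LYP/def2-SVP and 73.8 kcal/mol at ωB97M-V/def2-TZVP.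

The reaction energies are a separate matter. At the geometry's own level the products lie at a reaction energy in electronic energy between the separate, relaxed molecules of the two sides at B3LYP-D3(BJ)/def2-SVP in the gas phase that comes to 12.1 kcal/mol. Leaving out the dispersion term yields a reaction energy in electronic energy between the separate, relaxed molecules of the two sides at B3LYP/def2-SVP//B3LYP-D3(BJ)/def2-SVP in the gas phase that comes to 14.4 kcal/mol. The third level returns a reaction energy in electronic energy between the separate, relaxed molecules of the two sides at ωB97M-V/def2-TZVP//B3LYP-D3(BJ)/def2-SVP in the gas phase that comes to 14.1 kcal/mol.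

Now the shifts of the barrier. As for the dispersion term, at B3LYP-D3(BJ)/def2-SVP, in electronic energy, the D3(BJ) dispersion term lowers the barrier, counted from the separated molecules, by 4.4 kcal/mol. As for the third level, set against B3LYP-D3(BJ)/def2-SVP, ωB97M-V/def2-TZVP//B3LYP-D3(BJ)/def2-SVP raises the barrier, counted from the separated molecules, by 9.0 kcal/mol, both in electronic energy in the gas phase.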